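How high is the barrier of the step `C(/c1ccc([c:1]c1OC[CH:4]=[CH2:3])/N=N/c1ccc(OC)cc1)=C1/SC(=S)NC1=O>>c1(/C=C2/C(=O)NC(=S)S2)ccc(/N=N/c2ccc(cc2)OC)[c:1]2[C@@H:4]([CH2:3])COc21`, and how long is the forming bond at the saddle point?

Begin with the groups as drawn. C1 carries the radical. It sits on the ring between the carbon that bears the allyloxy oxygen and the carbon that bears the azo group. C4 is the inner alkene carbon of the allyl group, and C3 is its methylene end. The new bond C4-C1 forms, C3-C4 becomes a single bond, and the product has its radical centre drawn on C3.

What happens here is a closure of a five-membered ring by an aryl radical on an allyl group.

The forecaster reasoned that trading a very reactive radical and a pi bond for a strong sigma bond should release much energy. With that driving force, an early transition state with a long forming bond would be expected. The forecaster thought the main cost would be rotating the allyl chain to bring the alkene over the radical lobe.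

Now the calculation. The alkene bond appears as C3-C4 at 1.32 Å at the start of the path. The forming bond shows up as C4-C1 at 2.35 Å at the transition state, with C3-C4 measuring 1.34 Å at the saddle point beside it. The guess of 2.32 Å for C4-C1 turned out 0.03 Å too short. Next come C4-C1 at 1.52 Å at the path's product end and C3-C4 at 1.49 Å at the path's product end.

What about the energy? Counting starts at the minimum at the start of the path, with gas-phase electronic energy. A neural network potential named OrbMol v2 produced both energies and geometries. For this ring closure the computation shows a 3.3 kcal/mol barrier. The blind forecast of 6.0 kcal/mol for the barrier ended up 2.7 kcal/mol too high. The overall balance of the step is a -35.8 kcal/mol reaction energy, from one end of the path to the other. The barrier is that of one initial conformer. The potential was built to copy ωB97M-V/def2-TZVPD.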